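I read the structures as drawn. One reactant is `CC(N)(N)[CH3:6]`. C6 is a methyl carbon, and its neighbour is a carbon that bears two amino groups and another methyl group. The other reactant is `N[CH:3]=[O:2]`. C3 is double-bonded to O2 and carries an amino group and a hydrogen. The product is one molecule, `CC(N)(N)[CH2:6][CH:3](N)[OH:2]`.

Now the bonds. C3-C6 forms. O2-H6 forms. C6-H6 breaks. C3-O2 drops to a single bond. The reacting atoms C6, H6, O2 and C3 make a ring of four atoms at the transition state.

What would one expect from the drawings alone? The forecaster reasoned that C6-H6 is a plain alkyl bond with nothing next to it to make it acidic. It reasoned that the amino groups one carbon away would help only slightly. The forecaster thought the amide nitrogen makes C3 a poor electrophile, so the barrier should be very high. The forecaster judged O2 the most basic site, so H6 should sit closer to O2 than to C6. It expected C6-H6 to be strongly stretched and O2-H6 to be close to its final length. The forecaster concluded that C6-H6 would be further along than O2-H6.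

The saddle point and the energies are the RGD1 data set's: electronic energies at B3LYP-D3/TZVP in the gas phase, each side as the set optimised it, each molecule on its own. The set assigned the saddle point to this reaction with a trained classifier and reports no path followed from it at a DFT level. Bond orders (Wiberg, IAO basis) and IAO charges are ours, at B3LYP-D3(BJ)/def2-SVP on the set's geometries.

I ask how long the three bonds are. The optimised saddle point has C3-C6 at 2.55 Å and O2-H6 at 1.04 Å and C6-H6 at 1.90 Å at the transition state. On the breaking bond, the forecast of 1.55 Å for C6-H6 was 0.35 Å too short. The forecast of 1.15 Å for O2-H6 was 0.11 Å too long, which counts as a hit.

Next I ask how far each bond has come. For the hydrogen's two bonds, C6-H6 has made 80% of its change in bond order, and O2-H6 has made 70% of its change in bond order. Between these two, the blind forecast that C6-H6 would be further along than O2-H6 at the transition state has the numbers leaning in its favour: the bond orders put C6-H6 ahead, though it does not lead by enough on every measure for a firm call. The carbon-carbon bond is my next question: C3-C6 has made 21% of its change in bond order at the transition state. At the transition state, C6-H6 is further along than C3-C6. Where does that place the whole picture? The saddle point is central.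

Now the height. The calculation finds a barrier of 74.4 kcal/mol above the separate reactants. As for that number, the blind forecast of 88.0 kcal/mol for the barrier was 13.6 kcal/mol too high. Comparing the two sides gives a reaction energy of 5.2 kcal/mol. The way back has a reverse barrier of 69.3 kcal/mol above the product.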